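In `CO[C:1](=[O:2])[CH-:5][N+:3]#[C:8]C(F)F>>CO[c:1]1[o:2][c:8](C(F)F)[n:3][cH:5]1` the drawing breaks no bond, and the one bond to be made is C8-O2. As drawn, from left to right, this step is a ring closure of a C-acyl nitrile ylide to an oxazole. The reactant is a neutral molecule with two formal charges: a negative charge on C5, which carries one hydrogen, and a positive charge on N3, which is joined to C5 and, by a triple bond, to C8. C8 carries the difluoromethyl group. C5 is also bonded to C1, the carbonyl carbon of a methyl ester, which is double-bonded to O2 and carries the methoxy group. The open chain C8, N3, C5, C1, O2 ends at C8 and O2, and these two atoms join. The new C8-O2 bond closes a five-membered ring. Within that ring, C1-O2 drops to a single bond, C5-C1 rises to a double bond, and the triple bond C8-N3 drops to a double bond. In the oxazole, C8 bears O2, N3 and the difluoromethyl group, C1 bears O2, C5 and the methoxy group, and both formal charges are gone. Both barriers are electronic energies in the gas phase, counted from the reactant at its lowest located minimum, on geometries from B3LYP-D3(BJ)/def2-SVP. At B3LYP-D3(BJ)/def2-SVP this step's barrier is 8.6 kcal/mol, at ωB97M-V/def2-TZVP 7.6 kcal/mol: a move by -1.0 kcal/mol. The moves of 53 steps computed alike in its class have the median -1.0 kcal/mol; eight of ten of those steps lie between -2.0 kcal/mol and -0.1 kcal/mol: this step lies inside that span. Add the class's median to a barrier at B3LYP-D3(BJ)/def2-SVP: in eight of ten or more of these steps the sum lay within 1.0 kcal/mol of the barrier at ωB97M-V/def2-TZVP; on a next step of the class allow for as much. Before anything is added, this step's two barriers stand 1.0 kcal/mol apart; after the median is added the sum, 7.6 kcal/mol, stands 0.0 kcal/mol away, within the allowance. This step is itself among the 53 steps counted.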